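I start from the drawing: `CO[c:1]1o[cH:7][cH:3][cH:9]1.CC(C)OC[CH:8]=[O:6]>>CO[C@@:1]12O[C@@H:7]([CH:3]=[CH:9]1)[O:6][C@@H:8]2COC(C)C`. C1 carries the methoxy group and sits next to the ring oxygen. C7 is the other ring carbon next to that oxygen, and it carries a hydrogen. C8 is the aldehyde carbon, double-bonded to O6. C8 also carries a methylene group, and that methylene bears an isopropoxy group.

Now the bonds. C1-C8 forms. C7-O6 forms. C8-O6 drops to a single bond. C1-C9 drops to a single bond, and so does C3-C7. C9-C3 rises to a double bond. At the transition state the reacting atoms form a ring of six atoms, and the shape is exo.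

As drawn, from left to right, this step is a hetero-Diels-Alder reaction of a diene with a heterodienophile.

I have three questions. How high is the barrier? What happens to that number when I change the kind of energy or the level? Where does the step lead?

I fix my convention now: energies are given in electronic energy at ωB97M-V/def2-TZVP//B3LYP-D3(BJ)/def2-SVP in the gas phase and a barrier is counted from the separated molecules, unless something else is named. The calculation finds a barrier of 26.5 kcal/mol above the separated molecules, in electronic energy at ωB97M-V/def2-TZVP//B3LYP-D3(BJ)/def2-SVP in the gas phase.

I take zero-point energy next, and the step has a barrier of 28.3 kcal/mol above the separated molecules, in electronic energy with zero-point energy at ωB97M-V/def2-TZVP//B3LYP-D3(BJ)/def2-SVP in the gas phase. Enthalpy comes after that, with a barrier of 27.5 kcal/mol above the separated molecules, in enthalpy at ωB97M-V/def2-TZVP//B3LYP-D3(BJ)/def2-SVP in the gas phase. The barrier, counted from the separated molecules, moves by 1.0 kcal/mol when enthalpy takes the place of electronic energy at B3LYP-D3(BJ)/def2-SVP in the gas phase: the two values count as about the same.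

Free energy is my next kind, and here I reach a barrier of 41.9 kcal/mol above the separated molecules, in free energy (harmonic, 1 atm) at ωB97M-V/def2-TZVP//B3LYP-D3(BJ)/def2-SVP in the gas phase. The barrier, counted from the separated molecules, rises by 15.4 kcal/mol when free energy (harmonic, 1 atm) takes the place of electronic energy at B3LYP-D3(BJ)/def2-SVP in the gas phase. I change the treatment of the low modes and arrive at a barrier of 42.5 kcal/mol above the separated molecules, in free energy (low modes after Grimme, 1 atm) at ωB97M-V/def2-TZVP//B3LYP-D3(BJ)/def2-SVP in the gas phase.

One more choice remains. The standard state of a dissolved species is the reference concentration at which its free energy is quoted. With that reference, the harmonic free energy gives a barrier of 40.0 kcal/mol above the separated molecules, in free energy (harmonic, 1 M) at ωB97M-V/def2-TZVP//B3LYP-D3(BJ)/def2-SVP in the gas phase. The treatment after Grimme gives a barrier of 40.6 kcal/mol above the separated molecules, in free energy (low modes after Grimme, 1 M) at ωB97M-V/def2-TZVP//B3LYP-D3(BJ)/def2-SVP in the gas phase.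

Now I keep the geometries and change the level. The barrier in electronic energy above the separated molecules in the gas phase, always with the saddle point and the minima on both sides as optimised at B3LYP-D3(BJ)/def2-SVP, comes to 23.3 kcal/mol at B3LYP-D3(BJ)/def2-SVP, 29.3 kcal/mol at B3LYP/6-31G(d), 21.9 kcal/mol at B3LYP-D3(BJ)/6-31G(d), 20.4 kcal/mol at PBE0-D3(BJ)/def2-SVP and 26.5 kcal/mol at ωB97M-V/def2-TZVP.

I take the shifts one at a time. Here is the one for the plain functional: with B3LYP-D3(BJ)/def2-SVP as the reference, B3LYP/6-31G(d)//B3LYP-D3(BJ)/def2-SVP gives a barrier, counted from the separated molecules, that is 6.0 kcal/mol higher, in electronic energy in the gas phase. Next, with B3LYP-D3(BJ)/def2-SVP as the reference, B3LYP-D3(BJ)/6-31G(d)//B3LYP-D3(BJ)/def2-SVP gives a barrier, counted from the separated molecules, that is 1.4 kcal/mol lower, in electronic energy in the gas phase. Then, with B3LYP-D3(BJ)/def2-SVP as the reference, PBE0-D3(BJ)/def2-SVP//B3LYP-D3(BJ)/def2-SVP gives a barrier, counted from the separated molecules, that is 2.9 kcal/mol lower, in electronic energy in the gas phase.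

I turn to the end of the path. The step has a 5.8 kcal/mol reaction energy between the minima at the two ends of the path, in electronic energy at ωB97M-V/def2-TZVP//B3LYP-D3(BJ)/def2-SVP in the gas phase. The calculation also shows an 11.9 kcal/mol reaction energy between the minima at the two ends of the path, in electronic energy at B3LYP-D3(BJ)/def2-SVP in the gas phase.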